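4-bromophenyl member: `O=[S@:6]1[O:7][CH2:8][CH:2]=[CH:1][C@@H:3]1c1ccc(Br)cc1>>O=[S:6]=[O:7].Brc1ccc(/[CH:3]=[CH:1]/[CH:2]=[CH2:8])cc1`

Methoxymethyl member: `COC[C@@H:3]1[CH:1]=[CH:2][CH2:8][O:7][S@:6]1=O>>COC/[CH:3]=[CH:1]/[CH:2]=[CH2:8].O=[S:6]=[O:7]`

Read from left to right, both reactions drawn here are of one class: each is a retro-hetero-Diels-Alder loss of sulfur dioxide from a sultine to a diene.

The single change between the two structures is the group on C3: a 4-bromophenyl group in the 4-bromophenyl member, a methoxymethyl group in the methoxymethyl member. Note for later: the rest of the two sultines is drawn alike. Each has a six-membered ring running S6, O7, C8, C2, C1, C3 and back to S6. S6 carries an exocyclic oxygen, C8 is a methylene carbon bonded to O7, and C1 and C2 share the ring's double bond. In the 4-bromophenyl member, a benzene ring is attached directly to C3, with bromine para to that attachment. In the methoxymethyl member, a methylene carbon is attached to C3 and carries the methoxy oxygen. In both reactions two bonds break, C3-S6 and C8-O7, and no new bond forms. C3-C1 and C2-C8 rise to double bonds, C1-C2 drops to a single bond, and O7-S6 rises to a double bond. So the changed group sits directly on C3, an atom that loses a bond. The products are sulfur dioxide, holding S6, O7 and the exocyclic oxygen, and a diene with the chain C8, C2, C1, C3, its C3-C1 double bond drawn trans and the changed group on C3.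

The two barriers have the same kind of zero: the reactant at its lowest located minimum; every barrier below is computed at B3LYP-D3(BJ)/def2-SVP in the gas phase; at 1.0 kcal/mol or less a gap counts as too close to call; both kinds of energy are computed on one set of geometries, optimised at B3LYP-D3(BJ)/def2-SVP, with the harmonic frequencies from there; 298.15 K and 1 atm, ideal gas, are the conditions of the free energies.

In electronic energy one finds a barrier of 17.7 kcal/mol for the 4-bromophenyl member and of 20.7 kcal/mol for the methoxymethyl member: the two lie 3.0 kcal/mol apart, and the 4-bromophenyl member has the lower barrier.

In free energy, the 4-bromophenyl member has a barrier of 15.8 kcal/mol and the methoxymethyl member one of 18.4 kcal/mol: the 4-bromophenyl member has the lower barrier, by 2.6 kcal/mol.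

With the change of the kind of energy the 4-bromophenyl member's barrier moves by -1.9 kcal/mol and the methoxymethyl member's by -2.3 kcal/mol; taken as the methoxymethyl member's barrier less the 4-bromophenyl member's, the gap is +3.0 kcal/mol in electronic energy and +2.6 kcal/mol in free energy, a move of 0.4 kcal/mol.

With 240 pairs of 221 reactions of this class counted, the median size of a barrier's move is 2.0 kcal/mol, that of a gap's move 0.3 kcal/mol; 0.6 kcal/mol or less is the move of eight gaps in ten; where the gap is called in electronic energy, in 117 pairs, the order holds in free energy in 109, turns in none and is too close to call in 8; this pair is among those counted.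

As for a further pair of this class, what the gap is in electronic energy serves as the estimate in free energy, and eight of ten stay within 0.6 kcal/mol of that; the barriers themselves move at least twice as far: 2.0 kcal/mol in the median against 0.3 kcal/mol; these numbers are on the change of the kind of energy alone, not on how true the harmonic treatment is.

This pair's gap moves by 0.4 kcal/mol, within the allowance of 0.6 kcal/mol; the pair's order holds: the 4-bromophenyl member has the lower barrier in electronic energy and in free energy.

How often such an estimate holds was counted on some computed cases of the class; for further cases it may hold less often.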